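A: On seeing the structures, the forecaster thought of a carbene. The reactant is `[H]/[O+:7]=[C-:9]/[CH:4](O)N=C`, drawn with a positive oxygen O7 doubly bound to a negative carbon C9. The forecaster pictured C9 as a carbene carbon that carries a hydroxyl group.

B: And the neighbouring atoms?

A: C4 sits next to C9 and bears H4, a hydroxyl group and the imine nitrogen. In the step C4-H4 breaks and C9-H4 forms. The product is `C=N/[C:4](O)=[CH:9]/[OH:7]`, with a double bond drawn from C4 to C9, while O7-C9 drops to a single bond. The reacting atoms C4, H4 and C9 make a ring of three atoms at the saddle point.

B: How did the forecaster get from there to a barrier?

A: The forecaster reasoned that H4 would move like a hydride into the empty orbital on C9. It reasoned that the lone pair on O7 should partly fill that orbital, and that this should make the shift harder than in a plain alkylcarbene. Against that, the forecaster argued that the oxygen and nitrogen lone pairs on C4 should make H4 more hydridic. It also expected the developing double bond to profit from conjugation with the imine. The forecaster concluded that the barrier should be moderate.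

B: And the geometry?

A: The forecaster expected a carbene turning into a conjugated enol to release much energy, so the saddle point should not come late. It pictured H4 as roughly midway between the two carbons, with the forming bond expected to be the longer of the two. The forecaster assumed that the stabilised carbene would delay the shift, so the saddle point should be central.

B: Then the optimised structures. Where does H4 start and end?

A: The starting minimum has a C4-H4 distance of 1.11 Å at the reactant end of the path, and the enol shows a C9-H4 distance of 1.09 Å at the product end of the path.

B: And in between, for the breaking bond?

A: The saddle point has a C4-H4 distance of 1.29 Å at the transition state. On that bond, the forecast of 1.31 Å for C4-H4 is 0.02 Å longer than the calculated value and counts as a hit.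

B: The forming one?

A: There the calculation finds a C9-H4 distance of 1.42 Å. The forecast of 1.40 Å for C9-H4 is 0.02 Å shorter than the calculated value and counts as a hit.

B: What moves in the imaginary mode?

A: The saddle point carries a single imaginary frequency of 976i cm-1, and C9-H4 makes up 64% of the stretching of the two forming and breaking bonds in the imaginary mode.

B: How far have the bond orders come?

A: A word on definitions: the bond orders are of Wiberg's kind, in the IAO basis and the charges are IAO charges, at B3LYP-D3(BJ)/def2-SVP. With these, C4-H4 has made 44% of its change in bond order at the transition state, and C9-H4 has made 37% of its change in bond order. Further, on average the two forming and breaking bonds stand at 41% of their change in bond order. The computed structure also has a synchronicity of 0.92 at the transition state, and the path has a single stage.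

B: Where does that place the saddle point?

A: As to its position, the blind forecast that the transition state would be central holds: this is a central transition state.

B: Do the charges change on the way?

A: The reactant minimum has C4 with a charge of 0.15 e at the reactant end of the path and C9 with a charge of -0.03 e. The saddle point has C4 with a charge of 0.25 e at the transition state and C9 with a charge of -0.15 e.

B: Now the energies. What is the convention?

A: For everything that comes now, barriers are counted from the minimum at the reactant end of the path; unless something else is named they are given in electronic energy, in the gas phase, at ωB97M-V/def2-TZVP//B3LYP-D3(BJ)/def2-SVP. The whole step comes with a -48.4 kcal/mol reaction energy in electronic energy between the minima at the two ends of the path at ωB97M-V/def2-TZVP//B3LYP-D3(BJ)/def2-SVP in the gas phase.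

B: And the climb?

A: The migration of H4 meets a barrier in electronic energy above the minimum at the reactant end of the path at ωB97M-V/def2-TZVP//B3LYP-D3(BJ)/def2-SVP in the gas phase that comes to 10.2 kcal/mol. Concerning this height, the blind forecast of 21.0 kcal/mol for the barrier in electronic energy above the minimum at the reactant end of the path at ωB97M-V/def2-TZVP//B3LYP-D3(BJ)/def2-SVP in the gas phase lies 10.8 kcal/mol over the calculated value.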